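`CO[c:7]1[cH:9][cH:2]c(=O)o[cH:3]1.C[C:5]#[C:1]C(F)(F)F>>CO[C:7]1=[CH:9][C@H:2]2C(=O)O[C@@H:3]1[C:5](C)=[C:1]2C(F)(F)F`

`CO[c:7]1[cH:9][cH:2]c(=O)o[cH:3]1.CO[C:1]#[C:5]C>>CO[C:7]1=[CH:9][C@@H:2]2C(=O)O[C@H:3]1[C:5](C)=[C:1]2OC`

One class holds both reactions shown: taken from left to right as drawn, either one is a Diels-Alder reaction of a 2-pyrone with an alkyne.

In both the trifluoromethyl member and the methoxy member, the left-hand side holds one and the same pyrone, which carries a methoxy group on C7 and has its ring oxygen between C3 and the carbonyl carbon, with that carbonyl carbon bonded to C2. Its partner on that side is an alkyne, with a triple bond between C1 and C5 and a methyl group on C5. The right-hand side of each reaction is a single bridged bicyclic molecule. It has two bonds that the left-hand side lacks, C2-C1 and C3-C5, and in it the carbonyl carbon and the ring oxygen form a bridge between C2 and C3. No connection between two atoms is gone. C1-C5 is a triple bond on the left-hand side and a double bond on the right-hand side. Within the pyrone part, C2-C9 and C7-C3 each drops to a single bond, and C9-C7 rises to a double bond. The one group that is changed stands on C1: a trifluoromethyl group in the trifluoromethyl member, and in the methoxy member a methoxy group joined through its oxygen. It therefore sits directly on an atom whose bonds change, on the left-hand side as a substituent of the alkyne, and on the right-hand side on a carbon of the C1-C5 double bond that is also bonded to C2.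

Both reaction energies are defined alike: the difference between the separate, relaxed molecules of the two sides, with the left-hand side subtracted; what is compared throughout is the reaction energy at B3LYP-D3(BJ)/def2-SVP in the gas phase; lower means more negative or less positive, and a lower member is named only where the two differ by more than 1.0 kcal/mol; neither kind of energy has structures of its own: structures and harmonic frequencies are those of B3LYP-D3(BJ)/def2-SVP; zero-point correction means adding, for each molecule, the energy that its harmonic vibrations keep at absolute zero.

In electronic energy the trifluoromethyl member shows a reaction energy of -45.3 kcal/mol, the methoxy member one of -48.4 kcal/mol; the methoxy member's reaction energy is the lower of the two, by 3.1 kcal/mol.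

Taken in the zero-point-corrected energy, the reaction energy is -41.2 kcal/mol in the trifluoromethyl member's case and -44.2 kcal/mol in the methoxy member's: a difference of 3.0 kcal/mol, and the methoxy member lies lower.

On paper, the methoxy member's reaction forwards and the trifluoromethyl member's backwards add up to an exchange, whose energy is the methoxy member's reaction energy less the trifluoromethyl member's.

On going from electronic energy to the zero-point-corrected energy the reaction energy of the trifluoromethyl member shifts by +4.1 kcal/mol, the one of the methoxy member by +4.2 kcal/mol; with its sign, the difference is -3.1 kcal/mol before and -3.0 kcal/mol after the change, 0.1 kcal/mol apart.

Within the class (533 counted pairs from 315 reactions), one reaction energy shifts by 4.2 kcal/mol and a pair's difference by 0.2 kcal/mol (median sizes); in eight pairs out of ten the difference changes by 0.6 kcal/mol at most; 414 pairs can be ranked in electronic energy, and in the zero-point-corrected energy the ranking is unchanged in 393, reversed in none and lost, as too close, in 21; that count includes this pair.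

Given a further pair from this class, carry the difference in electronic energy over unchanged; eight times out of ten the difference in the zero-point-corrected energy lies within 0.6 kcal/mol of that; the ranking is kept in 393 of 414 ranked pairs; one reaction energy alone shifts by 4.2 kcal/mol in the median, at least double the 0.2 kcal/mol of a difference; the accuracy of the harmonic treatment is not what these counts test.

The rule, applied to this pair, misses by 0.1 kcal/mol, within the 0.6 kcal/mol allowed; the methoxy member stays the lower member, in electronic energy and in the zero-point-corrected energy.

How often such an estimate holds was counted on some computed cases of the class; for further cases it may hold less often.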